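Which groups sit at the reacting atoms of `C[C@:6]12C[C@H](Sc3ccccc3)[C@H:2]([N:4]=[N:8]1)[N:9]=[N:3]2>>C[C:6]1=[N:8][N:4]=[CH:2][C@@H](Sc2ccccc2)C1.[N:9]#[N:3]`? C6 is a bridgehead carbon bearing a methyl group, and C2 is a bridgehead carbon bearing a hydrogen. Next to C6 stands a methylene group. Next to C2 stands the carbon that bears the phenylthio group, and that methylene and that carbon are bonded to each other.

How is the skeleton built? Three bridges of two atoms each join C6 and C2. One runs from C6 through N3 and N9 to C2, and a second runs from C6 through N8 and N4 to C2. The third is the pair of carbons just named. Each nitrogen bridge holds a double bond between its two nitrogens. Any two of the three bridges close a six-membered ring.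

Which bonds must change to reach the right-hand side? C6-N3 breaks and N9-C2 breaks. Two bonds break, no bond forms, and one molecule becomes two. N3 and N9 leave as dinitrogen, `[N:9]#[N:3]`, and N3-N9 rises to a triple bond.

What remains of the skeleton? The remaining atoms make up `C[C:6]1=[N:8][N:4]=[CH:2][C@@H](Sc2ccccc2)C1`, a six-membered ring of C6, N8, N4, C2 and the two carbons of the third bridge. In this ring C6-N8 rises to a double bond, C2-N4 rises to a double bond, and N4-N8 drops to a single bond. The methyl group stays on C6 and the hydrogen stays on C2. The carbon with the phenylthio group keeps its four bonds.

How high is the barrier of this step?

Each number in a solvent rests on single points at the gas-phase geometries, in electronic energy at B3LYP-D3(BJ)/def2-SVP, and is set against the gas phase; the barrier is counted from the minimum at the reactant end of the path; up to 0.5 kcal/mol counts as about the same. For the departure of dinitrogen from `C[C@]12C[C@H](Sc3ccccc3)[C@H](N=N1)N=N2`, the calculation finds a barrier of 8.4 kcal/mol in the gas phase. Acetonitrile leaves the barrier unchanged to the tenth of a kcal/mol in the conductor-like model and raises it by 0.4 kcal/mol in SMD: both count as about the same as in the gas phase. Toluene leaves the barrier unchanged to the tenth of a kcal/mol in the conductor-like model and raises it by 0.4 kcal/mol in SMD: both count as about the same as in the gas phase. Between the two solvents in the conductor-like model the barrier differs by 0.0 kcal/mol, which counts as about the same.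

The charges are IAO charges. The labelled atoms are, as drawn, the bridgehead carbons C2 and C6 and the nitrogens N3, N4, N8 and N9: at them C6-N3 and N9-C2 break, C6-N8 and C2-N4 rise to double bonds, N4-N8 drops to a single bond and N3-N9 rises to a triple bond. Signs aside, the labelled atoms bear about as much charge at the transition state as at the reactant end of the path. In every 100 steps computed alike whose labelled atoms bear about as much charge, signs aside, at the transition state, acetonitrile in the conductor-like model lowers the barrier in 46, raises it in 18 and leaves it about the same in 36: this step belongs to the 36 with about the same barrier; in SMD acetonitrile leaves this step's barrier about the same.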